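`C/[N:3]=[C:7](\C)[O:8][C:4](=O)C1CC1`

The bonds to be made and broken are N3-C4 and O8-C4 in this reaction: `C/[N:3]=[C:7](\C)[O:8][C:4](=O)C1CC1>>C[N:3]([C:7](C)=[O:8])[C:4](=O)C1CC1`.

As drawn, from left to right, this step is a Mumm rearrangement.

In the reactant, N3 has two neighbours, its methyl carbon and C7, and it is double-bonded to C7. C7 also carries a methyl group and O8, and the drawing places the two methyl groups on the same side of that double bond. O8 links C7 to C4, the carbonyl carbon of an acyl group, and C4 also carries a cyclopropane ring of three carbons. In the step this acyl group passes from O8 to N3: N3-C4 forms and O8-C4 is lost. C7-N3 drops to a single bond, and C7-O8 rises to a double bond. The product, `C[C:7](=[O:8])[N:3](C)[C:4](=O)C1CC1`, is an imide: N3 now bears its methyl group and two acyl groups, the acetyl group through C7 and the cyclopropanecarbonyl group through C4, and O8 is the carbonyl oxygen on C7.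

The two barriers are taken from the reactant at its lowest located minimum; one level serves throughout, B3LYP-D3(BJ)/def2-SVP in the gas phase, for geometries and harmonic frequencies too; in this class one molecule passes through the saddle point. At absolute zero the vibrations still hold energy, the zero-point energy; its change up to the saddle point corrects the electronic barrier. This step's barrier goes from 19.5 kcal/mol in electronic energy to 18.4 kcal/mol with zero-point energy: by -1.1 kcal/mol. Among 155 steps of this class the correction runs from -1.1 kcal/mol to -0.6 kcal/mol in four cases of five, with -0.8 kcal/mol as its median; the step told here lies at the lower end of that range. With 0.8 kcal/mol taken off, the electronic barrier met the barrier with zero-point energy within 0.3 kcal/mol in at least four of five counted steps; the same serves for a further step of the class. Tried on this step: 19.5 kcal/mol with 0.8 kcal/mol taken off comes to 18.7 kcal/mol; the calculation gives 18.4 kcal/mol: 0.3 kcal/mol off, inside the margin.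

How often such an estimate holds was counted on some computed cases of the class; for further cases it may hold less often.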